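In the reaction as drawn, `C/[N+:1]([CH2-:10])=[CH:4]/[C:3](C)=[O:8].Cl[C:6]#[CH:9]>>C[N:1]1[CH2:10][C:6](Cl)=[CH:9][C@H:4]1[C:3](C)=[O:8]`, an acetyl group sits on C4, a methyl group on N1, and a chlorine atom on C6. As drawn, from left to right, this step is a 1,3-dipolar cycloaddition of an azomethine ylide to an alkyne. The azomethine ylide `C/[N+:1]([CH2-:10])=[CH:4]/[C:3](C)=[O:8]` has a formal positive charge on N1, which is double-bonded to C4, and a formal negative charge on its methylene end, C10. Besides the acetyl carbon C3, whose carbonyl oxygen is O8, C4 bears one hydrogen. The alkyne `Cl[C:6]#[CH:9]` has the chlorine on C6 and one hydrogen on C9. Two bonds form, C4-C9 and C10-C6, joining each end of the ylide to a different alkyne carbon. The triple bond C9-C6 becomes a double bond, and the double bond N1-C4 becomes a single bond. The product `C[N:1]1[CH2:10][C:6](Cl)=[CH:9][C@H:4]1[C:3](C)=[O:8]` has a new five-membered ring containing N1 and carries no formal charges; C6 now bears the chlorine and the new bond to C10, while C4 is a stereocentre bearing the acetyl group, one hydrogen and the new bond to C9. Barriers from the separated molecules, in electronic energy, in the gas phase, on geometries optimised at B3LYP-D3(BJ)/def2-SVP. -7.5 kcal/mol: by so much this step's barrier moves from B3LYP/def2-SVP, 10.3 kcal/mol, to B3LYP-D3(BJ)/def2-SVP, 2.8 kcal/mol. In its class the 209 steps computed alike have a median move of -8.3 kcal/mol; the middle eight tenths reach from -10.0 kcal/mol to -6.9 kcal/mol: this step lies inside that span. For a next step computed alike expect the barrier at B3LYP-D3(BJ)/def2-SVP within 1.7 kcal/mol of its barrier at B3LYP/def2-SVP plus the class's median: of the steps counted, eight of ten or more bear that out. Left as it stands, this step's 10.3 kcal/mol at B3LYP/def2-SVP lies 7.5 kcal/mol from its barrier at B3LYP-D3(BJ)/def2-SVP; the median puts the sum at 2.0 kcal/mol, a distance of 0.8 kcal/mol: within the allowance. The 209 steps counted include this step.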